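`[N-:7]=[N+:1]=[O:8].CC(C)O[CH:3]=[CH2:6]>>CC(C)O[C@@H:3]1[O:8][N:1]=[N:7][CH2:6]1`

`[N-:7]=[N+:1]=[O:8].CC(C)(C)[CH:3]=[CH2:6]>>CC(C)(C)[C@H:3]1[O:8][N:1]=[N:7][CH2:6]1`

Taken from left to right as drawn, each of the two reactions is a 1,3-dipolar cycloaddition of nitrous oxide to an alkene.

The isopropoxy member and the tert-butyl member start from the same nitrous oxide, with N7 at one end, N1 in the middle and O8 at the other, and each alkene has its double bond between C3 and C6, with C6 as the bare methylene end. The left-hand side of each reaction holds two separate molecules, nitrous oxide and the alkene. The right-hand side holds one molecule, a ring of five atoms running C3, O8, N1, N7, C6. In both members, two bonds form: O8-C3 and N7-C6. C3-C6 drops to a single bond, and O8-N1 drops to a single bond. No bond between two atoms is gone on the right-hand side. The one group changed is the substituent on C3: the isopropoxy member has an isopropoxy group, joined through its oxygen, and the tert-butyl member has a tert-butyl group, joined through its central carbon. On both sides, this group sits on C3, one of the atoms whose bonds change.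

The four reaction energies are computed at B3LYP-D3(BJ)/def2-SVP for the gas phase; the four numbers rest on the structures optimised at B3LYP-D3(BJ)/def2-SVP, on which the harmonic frequencies are computed at the same level; for both members the reaction energy is taken between the separate, relaxed molecules of the two sides, right-hand side less left-hand side; two reaction energies within 1.0 kcal/mol of each other are too close to call; otherwise the more negative one is named as the lower; free energy is meant at 298.15 K, with each molecule as an ideal gas at 1 atm; where two molecules become one, the free motion of two is traded for vibration in one, and the entropy so lost puts the reaction energy in free energy above the electronic one.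

In electronic energy, -10.9 kcal/mol is computed as the reaction energy of the isopropoxy member, -10.6 kcal/mol as that of the tert-butyl member; the two differ by 0.3 kcal/mol: too close to call.

In free energy the reaction energy of the isopropoxy member is 2.7 kcal/mol and that of the tert-butyl member 4.0 kcal/mol; the difference comes to 1.3 kcal/mol, and the lower value belongs to the isopropoxy member.

Subtracting the isopropoxy member's reaction energy from the tert-butyl member's gives the energy of a formal exchange: the tert-butyl member's reaction forwards, the isopropoxy member's backwards.

Between electronic energy and free energy the shifts in reaction energy are +13.6 kcal/mol for the isopropoxy member, +14.6 kcal/mol for the tert-butyl member; the difference reads +0.3 kcal/mol in electronic energy and +1.3 kcal/mol in free energy and so changes by 1.0 kcal/mol.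

From 211 reactions of this class 242 pairs were formed and counted: this change of the kind of energy shifts a reaction energy by 14.5 kcal/mol and the difference within a pair by 0.4 kcal/mol, median sizes; in eight pairs out of ten the difference changes by at most 0.9 kcal/mol; ranking is possible in electronic energy for 177 pairs: in free energy the ranking comes out the same in 162, opposite in none, too close to call in 15; this pair is one of the pairs counted for the class.

On a further pair from this class, take the difference as it stands in electronic energy and use that value in free energy: eight pairs out of ten stay within 0.9 kcal/mol; of the 177 ranked pairs the ranking survives in 162; a difference changes by 0.4 kcal/mol in the median, a reaction energy on its own shifts by 14.5 kcal/mol: at least twice as much; the accuracy of the harmonic treatment is not what these counts test.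

Carried over unchanged, this pair's difference would be off by 1.0 kcal/mol, outside the 0.9 kcal/mol allowed; no ranking can be given in electronic energy; in free energy the isopropoxy member is the lower.

How often such an estimate holds was counted on some computed cases of the class; for further cases it may hold less often.

On the same geometries ωB97M-V/def2-TZVP gives electronic reaction energies of -15.7 kcal/mol for the isopropoxy member and -14.7 kcal/mol for the tert-butyl member. In free energy that makes -2.1 kcal/mol for the isopropoxy member, so the sign there depends on the level.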